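In the nitrile oxide `C=C[C:4]#[N+:8][O-:2]`, a vinyl group sits on C4, and N8 and O2, the other two atoms of that unit, carry no further group; N8 bears the formal positive charge and O2 the formal negative charge. In the nitrile `CCS(=O)(=O)[C:5]#[N:6]`, C5 is bonded to the sulfur of an ethylsulfonyl group, a sulfur that also holds two oxygens and an ethyl group, while N6 is the terminal atom of the triple bond. The reaction as drawn is `C=C[C:4]#[N+:8][O-:2].CCS(=O)(=O)[C:5]#[N:6]>>C=C[c:4]1[n:8][o:2][c:5](S(=O)(=O)CC)[n:6]1`. The step drawn here, read from left to right, is a 1,3-dipolar cycloaddition of a nitrile oxide to a nitrile. The product `C=C[c:4]1[n:8][o:2][c:5](S(=O)(=O)CC)[n:6]1` is an oxadiazole, one molecule built from both reactants. Two bonds are new on the product side: C4-N6 forms between the carbon of the nitrile oxide and the nitrogen of the nitrile, and O2-C5 forms between the oxygen of the nitrile oxide and the carbon of the nitrile. No pair of atoms bonded in the reactants is separated. C4-N8 and N6-C5, each drawn triple in its reactant, are ring bonds in the product, whose ring has five atoms. The formal charges on N8 and O2 are absent from the product. N6 lies between the two ring carbons, and O2 lies between N8 and C5. Each reaction energy is taken between the separate, relaxed molecules of the two sides; both levels are run on one set of geometries, from B3LYP-D3(BJ)/def2-SVP; the comparison is of electronic energies in the gas phase. For this step the calculation gives a reaction energy of -53.4 kcal/mol at B3LYP/def2-SVP and of -58.7 kcal/mol at B3LYP-D3(BJ)/def2-SVP: the reaction energy shifts by -5.3 kcal/mol. Over 66 counted steps of this class, the median shift is -4.4 kcal/mol, with eight of ten between -5.0 kcal/mol and -3.7 kcal/mol; this step, one of those counted, lies under that span. For a further step in this class, the class's rule gives that step's reaction energy at B3LYP-D3(BJ)/def2-SVP as the one at B3LYP/def2-SVP less 4.4 kcal/mol; 0.7 kcal/mol is the margin, that span's farthest reach from its median; such a margin covers the move from one level to the other and says nothing of the error left at the second. Worked on this step, -53.4 kcal/mol less 4.4 kcal/mol makes -57.8 kcal/mol, against -58.7 kcal/mol at B3LYP-D3(BJ)/def2-SVP, 0.9 kcal/mol away, outside the margin.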